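The forecaster in this case could see the structures, the bonds that change and the question put to it; it could see no number of the calculation. The step under discussion is drawn as `C/[N+:4]([CH2-:3])=[CH:8]\C.CC(=O)OC[C:9]#[C:7]C>>CC(=O)OC[C:9]1=[C:7](C)[C@H:8](C)[N:4](C)[CH2:3]1`. The step drawn here, read from left to right, is a 1,3-dipolar cycloaddition of an azomethine ylide to an alkyne. Partner A is `[CH2-:3]/[N+:4](C)=[CH:8]/C`, which bears C3, N4 and C8, and partner B is `C[C:7]#[C:9]COC(C)=O`, which bears C7 and C9.

In the drawing, C3 is a methylene end joined to N4, and N4 carries a methyl group and a double bond to C8, which bears a methyl group of its own. On the other molecule, C7 bears a methyl group, C9 bears the acetoxymethyl group, and a triple bond joins the two. Two bonds form, C8-C7 and C3-C9, and the product holds a five-membered ring made up of C3, N4, C8, C7 and C9. In that ring C7-C9 drops to a double bond and C8-N4 drops to a single bond.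

From this drawing the forecaster reasoned toward a barrier, two lengths and a position along the path. The forecaster pictured partner A as an ylide of the simple nonstabilized type, high-lying in energy. The forecaster judged partner B to be an essentially unactivated internal alkyne, because it thought neither the methyl group nor the acetoxymethyl group a strong activator. It reasoned that such an alkyne would raise the barrier above the complex of the two partners. It thought the two alkyne carbons electronically similar, and it expected the two new bonds to form nearly in step. It expected C3-C9 to be a little shorter than C8-C7 at the transition state. The forecaster concluded that the transition state would be early, and it pictured both partners as only slightly bent.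

The calculation locates a saddle point between the complex and the product, and that structure has a single imaginary frequency of 189i cm-1. At this saddle point the reacting atoms form a ring of five atoms. In the imaginary mode, of the stretching of the two forming bonds in the imaginary mode, C8-C7 makes up 51%.

The first question is how far apart the reacting carbons still stand. The contact at the methyl-bearing end of partner A shows C8-C7 measuring 2.59 Å at the transition state. The forecast of 2.32 Å for C8-C7 turned out 0.27 Å too short. The contact at the methylene end comes in with C3-C9 measuring 2.55 Å. The forecast of 2.22 Å for C3-C9 turned out 0.33 Å too short. The ring of the product has C8-C7 measuring 1.53 Å at the product end of the path and C3-C9 measuring 1.52 Å.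

For the question of bonding, charges are IAO charges and bond orders are Wiberg bond orders in the IAO basis, at B3LYP-D3(BJ)/def2-SVP. The two forming bonds stand at a C8-C7 bond order of 0.16 at the transition state and a C3-C9 bond order of 0.16. The bonds already present in the partners carry a C7-C9 bond order of 2.60, a C8-N4 bond order of 1.36 and a C3-N4 bond order of 1.32. On average the two forming bonds stand at 16% of their change in bond order. C8-C7 and C3-C9 are about equally far along at the transition state. On where the saddle point lies along the path, the blind forecast that the transition state would be early holds: the transition state is early.

Between the two partners, partner A has given up 0.14 e of charge at the transition state, and partner B has taken up 0.14 e of charge at the transition state. The frontier orbitals of the two partners come next. Partner A has the HOMO of partner A at -3.9 eV at B3LYP-D3(BJ)/def2-SVP and the LUMO of partner A at 0.1 eV at B3LYP-D3(BJ)/def2-SVP. Partner B has the HOMO of partner B at -7.1 eV at B3LYP-D3(BJ)/def2-SVP and the LUMO of partner B at 0.2 eV at B3LYP-D3(BJ)/def2-SVP. The gap from the HOMO of partner A to the LUMO of partner B at B3LYP-D3(BJ)/def2-SVP, 4.1 eV, is smaller than the gap from the HOMO of partner B to the LUMO of partner A at B3LYP-D3(BJ)/def2-SVP, 7.2 eV.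

The energies remain. Here the level is B3LYP-D3(BJ)/def2-TZVP//B3LYP-D3(BJ)/def2-SVP in the gas phase, energies are told in enthalpy and a barrier is measured from the complex of the two partners, save where something else is named. For the reshaping of the partners, the electronic distortion energy of partner B at B3LYP-D3(BJ)/def2-SVP in the gas phase, 5.6 kcal/mol, is larger than that of partner A, 3.4 kcal/mol. Against that cost the calculation sets an electronic interaction energy of -14.1 kcal/mol between the two distorted partners at the transition state at B3LYP-D3(BJ)/def2-SVP in the gas phase. Over the whole step the calculation arrives at a reaction energy that comes to -66.9 kcal/mol between the minima at the two ends of the path, in enthalpy at B3LYP-D3(BJ)/def2-TZVP//B3LYP-D3(BJ)/def2-SVP in the gas phase. That leaves the height of the climb. One set of structures, the saddle point and the minima on both sides as optimised at B3LYP-D3(BJ)/def2-SVP, gives a barrier in enthalpy above the complex of the two partners in the gas phase of 4.1 kcal/mol at B3LYP-D3(BJ)/def2-SVP, 3.9 kcal/mol at M06-2X/def2-TZVP, 3.0 kcal/mol at PBE0-D3(BJ)/def2-SVP, 5.0 kcal/mol at ωB97X-D/def2-SVP and 4.0 kcal/mol at B3LYP-D3(BJ)/def2-TZVP. The blind forecast of 13.5 kcal/mol for the barrier in enthalpy above the complex of the two partners at B3LYP-D3(BJ)/def2-TZVP//B3LYP-D3(BJ)/def2-SVP in the gas phase turned out 9.5 kcal/mol too high. For steps of this kind the more reliable ωB97M-V/def2-TZVP puts the reaction energy about 11 kcal/mol lower than B3LYP-D3(BJ)/def2-TZVP does, which would make it about -78 kcal/mol in enthalpy for this step.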